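`C[N+:8]([C-:1](c1c(F)c(F)c(F)c(F)c1F)[CH:3]=[CH2:9])=[CH2:7]`

A pentafluorophenyl group and a vinyl group sit on C1, which carries the formal negative charge, and a methyl group and a methylene end sit on N8, which carries the formal positive charge, in `C[N+:8]([C-:1](c1c(F)c(F)c(F)c(F)c1F)[CH:3]=[CH2:9])=[CH2:7]>>C[N:8]1[C:1](c2c(F)c(F)c(F)c(F)c2F)=[CH:3][CH2:9][CH2:7]1`. The step drawn here, read from left to right, is a 1,5-electrocyclisation of a C-vinyl azomethine ylide.

What is the reactant, read along its backbone? It is one open chain of five atoms: C9, C3, C1, N8 and C7. C9 is a methylene end, joined by a double bond to C3, which bears one hydrogen. C3 is joined by a single bond to C1, C1 by a single bond to N8, and N8 by a double bond to C7, the other methylene end. The formal charges stand on the neighbouring atoms C1 and N8, in the middle of the chain. The pentafluorophenyl group hangs from the chain at C1, and the methyl group hangs from it at N8.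

Which bonds change? The two ends of the chain meet: C7-C9 forms, the one new bond of the step, and no bond breaks. C1-C3 rises to a double bond. N8-C7 drops to a single bond, and C3-C9 drops to a single bond. No hydrogen moves: C3 keeps its one hydrogen, and C7 and C9 keep two each.

What is new in the product? `C[N:8]1[CH2:7][CH2:9][CH:3]=[C:1]1c1c(F)c(F)c(F)c(F)c1F` has a five-membered ring, closed through C7-C9. C1 now bears the pentafluorophenyl group on a double bond within that ring, C7 and C9 are ring methylene groups, and N8, still with its methyl group, carries no formal charge.

Gas phase, electronic energies, barriers from the reactant at its lowest located minimum; the geometries come from B3LYP-D3(BJ)/def2-SVP. This step's barrier reads 12.3 kcal/mol at B3LYP-D3(BJ)/def2-SVP and 12.7 kcal/mol at B3LYP-D3(BJ)/def2-TZVP, a move by +0.4 kcal/mol. In its class, 93 steps computed alike, the same change comes to +0.5 kcal/mol in the median and to between +0.3 kcal/mol and +1.0 kcal/mol in eight of ten: this step lies inside that span. The class's median move, +0.5 kcal/mol, is small: what counts on a next step of this class computed alike is the allowance: the barrier at B3LYP-D3(BJ)/def2-SVP with the median added came within 0.5 kcal/mol of the barrier at B3LYP-D3(BJ)/def2-TZVP in eight of ten or more of these steps. On this step itself 12.3 kcal/mol with the median added gives 12.8 kcal/mol, 0.1 kcal/mol from the 12.7 kcal/mol at B3LYP-D3(BJ)/def2-TZVP: within that allowance; with nothing added the two barriers lie 0.4 kcal/mol apart; this step is one of the 93 steps counted.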